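Which groups sit on or next to the reacting atoms in `C[C:1]([CH3:4])=[CH:5][N-:9][N+:7]#[C:8]c1cccc(F)c1>>C[C:1](=[CH2:4])/[CH:5]=[N:9]\[N:7]=[CH:8]\c1cccc(F)c1`? C4 is the carbon of a methyl group on C1, and H4 is one of its hydrogens. C1 carries another methyl group and a double bond to C5. C5 bears one hydrogen and is joined to N9, which has a formal negative charge. N9 is joined to N7, which has a formal positive charge, and N7 is triple-bonded to C8. C8 carries a phenyl ring with a fluorine in the meta position.

What must change between the two sides? H4-C4 breaks and H4-C8 forms. In the product C4 is a methylene end, so C4-C1 rises to a double bond. C1-C5 drops to a single bond, and C5-N9 rises to a double bond. N7-C8, triple as drawn in the reactant, is double in the product, and the formal charges on N9 and N7 are gone.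

As drawn, from left to right, this step is a [1,6] shift of hydrogen from a methyl group, cis to the dipole on the far carbon of the vinyl group, to the nitrile carbon of an N-vinyl nitrile imine, giving an azine. This shift is one of two rival steps of this nitrile imine, and this calculation does not show it to beat the other, ring closure to a 4H-pyrazole.

The saddle point and the minima on both sides were optimised at B3LYP-D3(BJ)/def2-SVP, and every other level here is a single point on those geometries. Two questions stay open. What does each other level do to the barrier, and how high is that barrier at each level? What energy separates the two ends of the step at each level?

From here on, what follows is electronic energy at B3LYP-D3(BJ)/def2-SVP in the gas phase, with each barrier counted from the reactant at its lowest located minimum, wherever nothing else is named.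

Begin with the dispersion term. At B3LYP-D3(BJ)/def2-SVP, in electronic energy, the D3(BJ) dispersion term lowers the barrier, counted from the reactant at its lowest located minimum, by 3.2 kcal/mol.

Next comes a level on another basis set. From B3LYP-D3(BJ)/def2-SVP to B3LYP/6-31G(d)//B3LYP-D3(BJ)/def2-SVP the barrier, counted from the reactant at its lowest located minimum, rises by 1.8 kcal/mol (this shift includes the effect of dropping the dispersion correction); both barriers are in electronic energy in the gas phase.

The following level keeps that basis set and names another functional. From B3LYP-D3(BJ)/def2-SVP to M06-2X/6-31G(d)//B3LYP-D3(BJ)/def2-SVP the barrier, counted from the reactant at its lowest located minimum, rises by 1.8 kcal/mol; both barriers are in electronic energy in the gas phase.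

The last level uses the basis set of the geometry's own level, under a functional of another name. From B3LYP-D3(BJ)/def2-SVP to ωB97X-D/def2-SVP//B3LYP-D3(BJ)/def2-SVP the barrier, counted from the reactant at its lowest located minimum, moves by 0.0 kcal/mol: the two values count as about the same; both barriers are in electronic energy in the gas phase.

How high does the barrier stand at each level? The shift of H4 from C4 to C8 meets a barrier of 25.1 kcal/mol at B3LYP-D3(BJ)/def2-SVP in the gas phase, in electronic energy, above the reactant at its lowest located minimum. With the dispersion term taken away, the calculation has a barrier of 28.3 kcal/mol at B3LYP/def2-SVP//B3LYP-D3(BJ)/def2-SVP in the gas phase, in electronic energy, above the reactant at its lowest located minimum. On the other basis set, the same saddle point carries a barrier of 26.9 kcal/mol at B3LYP/6-31G(d)//B3LYP-D3(BJ)/def2-SVP in the gas phase, in electronic energy, above the reactant at its lowest located minimum. The next functional gives this step a barrier of 26.9 kcal/mol at M06-2X/6-31G(d)//B3LYP-D3(BJ)/def2-SVP in the gas phase, in electronic energy, above the reactant at its lowest located minimum. The last entry in this order is a barrier of 25.1 kcal/mol at ωB97X-D/def2-SVP//B3LYP-D3(BJ)/def2-SVP in the gas phase, in electronic energy, above the reactant at its lowest located minimum.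

What separates the reactant from the azine? The geometry's own level has a reaction energy of -20.1 kcal/mol at B3LYP-D3(BJ)/def2-SVP in the gas phase, in electronic energy, between the reactant and the product, each at its lowest located minimum. Taking the levels in the same order, the step then shows a reaction energy of -17.5 kcal/mol at B3LYP/def2-SVP//B3LYP-D3(BJ)/def2-SVP in the gas phase, in electronic energy, between the reactant and the product, each at its lowest located minimum. Next stands a reaction energy of -20.0 kcal/mol at B3LYP/6-31G(d)//B3LYP-D3(BJ)/def2-SVP in the gas phase, in electronic energy, between the reactant and the product, each at its lowest located minimum. The calculation continues with a reaction energy of -23.6 kcal/mol at M06-2X/6-31G(d)//B3LYP-D3(BJ)/def2-SVP in the gas phase, in electronic energy, between the reactant and the product, each at its lowest located minimum. The azine closes the series with a reaction energy of -23.1 kcal/mol at ωB97X-D/def2-SVP//B3LYP-D3(BJ)/def2-SVP in the gas phase, in electronic energy, between the reactant and the product, each at its lowest located minimum.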